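`CC(C)[C:6]#[N+:7][O-:9].OC[C:2]#[CH:8]`

Both reactions start from the same nitrile oxide, `CC(C)[C:6]#[N+:7][O-:9]`, with an isopropyl group on C6 and the chain C6, N7, O9. Both partners carry a triple bond between C2 and C8, with a hydrogen on C8. In both, two bonds form, C6-C8 and O9-C2, and a ring of five atoms closes, as in `CC(C)[C:6]#[N+:7][O-:9].OC[C:2]#[CH:8]>>CC(C)[c:6]1[n:7][o:9][c:2](CO)[cH:8]1`.

The one change is the group on C2: hydroxymethyl in `OC[C:2]#[CH:8]`, methoxy in `CO[C:2]#[CH:8]`. The hydroxymethyl group is joined to C2 through carbon, the methoxy group through oxygen. C2 is an atom that takes on a new bond, and the change sits directly on that reacting atom. What does it do to the barrier?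

Throughout, energies are given in electronic energy at ωB97M-V/def2-TZVP//B3LYP-D3(BJ)/def2-SVP in the gas phase and a barrier is counted from the separated molecules, unless something else is named. For this pair, from the methoxy member to the hydroxymethyl member the barrier in electronic energy above the separated molecules at ωB97M-V/def2-TZVP//B3LYP-D3(BJ)/def2-SVP in the gas phase goes down by 2.5 kcal/mol, from 13.2 kcal/mol to 10.7 kcal/mol.

What do the two transition states look like at the atom that carries the group? In each member the reacting atoms form a ring of five atoms. The bond to ask about at the changed atom is O9-C2. O9-C2 at the transition state of the hydroxymethyl member, 2.52 Å, is shorter than that bond at the transition state of the methoxy member, 2.65 Å. The other new bond, C6-C8, starts from the other end of the triple bond. The optimised structures have C6-C8 at 2.14 Å and O9-C2 at 2.52 Å at the transition state of the hydroxymethyl member, and C6-C8 at 2.17 Å and O9-C2 at 2.65 Å at the transition state of the methoxy member.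

How far have the bonds changed? The bond orders are of Wiberg's kind, in the IAO basis, at B3LYP-D3(BJ)/def2-SVP. Comparing the two members, the two members are about the same in the C6-C8 distance, the share of its change in bond order that C6-C8 has made and the share of its change in bond order that O9-C2 has made, all at the transition state. Where on the path do these structures stand? The transition state is early in both members.

The step ends in the two ring products, `CC(C)c1cc(CO)on1` and `COc1cc(C(C)C)no1`. How do the two ends compare? The reaction energy in electronic energy between the separate, relaxed molecules of the two sides at ωB97M-V/def2-TZVP//B3LYP-D3(BJ)/def2-SVP in the gas phase for the hydroxymethyl member, -85.7 kcal/mol, is higher than that for the methoxy member, -94.6 kcal/mol. A second view of the two members comes from the geometry calculation itself, where the barrier in electronic energy above the separated molecules at B3LYP-D3(BJ)/def2-SVP in the gas phase for the hydroxymethyl member, 4.9 kcal/mol, is lower than that for the methoxy member, 7.8 kcal/mol.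

And the O9-C2 distance at the transition state, does it go along with the barrier?

In this pair the lower barrier in electronic energy above the separated molecules at ωB97M-V/def2-TZVP//B3LYP-D3(BJ)/def2-SVP in the gas phase goes with the shorter O9-C2 distance at the transition state.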